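The step `N#C[C:10]1=[C:3](C#N)[C@@:2]2(C3OCCO3)[CH:4]=[CH:5][C@@H:6]1[CH2:1][CH2:7]2>>N#C[c:10]1[c:3](C#N)[c:2](C2OCCO2)[cH:4][cH:5][cH:6]1.[CH2:1]=[CH2:7]` is best approached through the groups drawn on and next to its reacting atoms. C2, a bridgehead, bears a dioxolane ring, attached through the ring carbon that lies between the two oxygens; C2 has no hydrogen, and its other neighbours are C3, C4 and C7. C6, the other bridgehead, bears one hydrogen and is bonded to C5, C10 and C1. C3 and C10 each bear a cyano group, so the double bond between them carries two cyano groups and no hydrogen. C3 stands next to C2, the carbon with the dioxolane ring, and C10 stands next to C6. C4 and C5 each bear one hydrogen and make up the second double bond of the reactant. C1 and C7 are methylene carbons and bear hydrogens alone. Three two-carbon bridges thus join C2 and C6, one through C3 and C10, one through C4 and C5, and one through C7 and C1, and the reactant has three six-membered rings.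

The step drawn here, read from left to right, is a retro-Diels-Alder loss of an alkene from a bicyclooctadiene to an arene.

Two bonds break, C2-C7 and C6-C1, and no bond forms between atoms that were unbonded in the reactant. The two bonds differ in what stands at their ring ends: C2-C7 joins a methylene carbon to a carbon with four carbon neighbours, whereas C6-C1 joins a methylene carbon to a carbon that bears a hydrogen. The bridge of C1 and C7 leaves as ethene, `[CH2:1]=[CH2:7]`, and C1-C7 rises to a double bond. The six carbons C2, C3, C10, C6, C5 and C4 remain as the ring of `N#C[c:10]1[cH:6][cH:5][cH:4][c:2](C2OCCO2)[c:3]1C#N`. In that ring C2-C3, C2-C4, C10-C6 and C6-C5, single bonds in the reactant, gain double-bond character, and C3-C10 and C5-C4, double bonds in the reactant, lose double-bond character. The cyano groups stay on C3 and C10, and the dioxolane ring stays on C2. The product ring therefore carries three groups on the neighbouring carbons C10, C3 and C2, and a hydrogen on each of C4, C5 and C6.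

Counted from the minimum at the reactant end of the path, the energies are electronic, at B3LYP-D3(BJ)/def2-SVP in the gas phase; how far a bond has come is measured by the share made of its change in Wiberg bond order from end to end of the path. The step has a barrier of 31.2 kcal/mol and a reaction energy of -0.7 kcal/mol. At the saddle point C2-C7 measures 2.13 Å (bond order 0.44) and C6-C1 measures 2.11 Å (bond order 0.46). There the two breaking bonds have come 53% of their way on the mean; in its class, 43 steps computed alike, the median is 50% and eight of ten lie between 49% and 50%: this step lies over the upper end of that span. Up to a reaction energy of -10.3 kcal/mol, their median, these steps make up the more downhill half, with saddle points at a median of 49%; the other half at 50%: within a point of each other: in this class the two halves do not part; this step is of the less downhill half. Three classes, computed alike and ordered by their median reaction energies, each with that median and, behind it, the median of how far the bonds have come at its saddle points: 158 steps of the kind a 1,3-dipolar cycloaddition of an azimine to an alkyne: -51.5 kcal/mol, 30%; this step's own class, 43 steps: -10.3 kcal/mol, 50%; 210 steps of the kind an electrocyclic ring opening of a cyclobutene: -9.5 kcal/mol, 45%. On a next step of this step's class allow for one point to either side of the class's median: eight of ten or more of its steps lie within that. With the geometries unchanged, a better level, ωB97M-V/def2-TZVP, gives this step a barrier of 37.7 kcal/mol and a reaction energy of +3.9 kcal/mol. In electronic energy the step is therefore uphill, not downhill. At ωB97M-V/def2-TZVP the median reaction energy for this step's class would be about -5 kcal/mol in place of -10.3 kcal/mol.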